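Look at the drawing with me and read off which groups sit on the reacting atoms: `O=[C:3]=[CH:9]Cl.Fc1ccc([CH:7]=[O:4])cc1>>O=[C:3]1[C@@H:9](Cl)[C@H:7](c2ccc(F)cc2)[O:4]1`. The step drawn here, read from left to right, is a [2+2] cycloaddition of a ketene with a carbonyl compound to a beta-lactone.

On the left you have two molecules. The one with the two adjacent double bonds is chloroketene: C3 is its central carbon, double-bonded to C9 on one side and to its own oxygen on the other. What does C9 carry? One chlorine and one hydrogen. The second molecule is para-fluorobenzaldehyde. Its carbonyl carbon is C7 and its carbonyl oxygen is O4. C7 also carries one hydrogen and a benzene ring, and the fluorine sits on the ring carbon para to the point where C7 is attached. Four atoms react, then: C3 and C9 from the ketene, C7 and O4 from the aldehyde.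

Which bonds change? Take them pair by pair. Between C9 and C7 a new bond forms, C9-C7. Between C3 and O4 a new bond forms, C3-O4. Each of these two bonds joins an atom of one molecule to an atom of the other. In the ketene, C9-C3 drops to a single bond. In the aldehyde, C7-O4 drops to a single bond. Does any bond break outright? No. The carbon-chlorine bond and the carbon-fluorine bond stand on both sides of the arrow, and the oxygen on C3 keeps its double bond.

What is new on the right? A four-membered ring of C3, C9, C7 and O4. C3 bears the carbonyl oxygen, C9 bears the chlorine and a hydrogen, and C7 bears the fluorophenyl group and a hydrogen. The drawing gives C9 and C7 each a defined configuration.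

Counted from the separated molecules; in this class two molecules meet at the saddle point; all at B3LYP-D3(BJ)/def2-SVP in the gas phase, the geometries and harmonic frequencies too. Added here is the change in zero-point energy, the energy that a molecule's vibrations keep even at absolute zero. The barrier goes from 8.9 kcal/mol in electronic energy to 10.5 kcal/mol with zero-point energy: by +1.6 kcal/mol. Four in five of 380 counted reactions of the class show a correction from +1.2 kcal/mol to +1.9 kcal/mol, median +1.6 kcal/mol. Among these reactions a correction of +1.6 kcal/mol brought the electronic barrier to the one with zero-point energy, within a margin of 0.4 kcal/mol, in at least four cases in five. Here: 8.9 kcal/mol plus 1.6 kcal/mol makes 10.5 kcal/mol, against 10.5 kcal/mol computed: 0.0 kcal/mol apart, inside the margin.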